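`C=[CH:6][C:7](C)(C#N)[CH2:3][O:4]C`

Start at C7 in `C=[CH:6][C:7](C)(C#N)[CH2:3][O:4]C>>C[C:7](C#N)=[CH2:3].C=[CH:6][O:4]C`: it is a quaternary carbon holding a methyl group, a cyano group, the vinyl carbon C6 and the methylene carbon C3. The steps classed with this one are steps that start from one molecule, taken from two public data sets and computed anew; they share one pattern of bonds with it: a carbon-oxygen bond forms, a carbon-carbon bond breaks, a carbon-oxygen bond breaks and a carbon-carbon single bond becomes a double bond. Of a structure only the changing bonds, and which of them have an atom in common, decide on membership; 10 non-hydrogen atoms is the largest member's size. C3 is a methylene carbon whose other neighbour is the ether oxygen O4, and O4 carries a methyl group. C6 is the inner carbon of a vinyl group, with one hydrogen and a double bond to an unlabelled terminal methylene. C7 has no hydrogen on it, and its methyl and cyano groups stand on the atom that gives up C6. C6-O4 forms, while C6-C7 and O4-C3 both break, so the vinyl group ends up on oxygen instead of carbon. At the saddle point C6, C7, C3 and O4 make up a ring of four atoms. One molecule gives two: in methacrylonitrile, C7-C3 has risen to a double bond, with C3 now a terminal methylene, and in methyl vinyl ether the vinyl carbon C6 now bears O4. On geometries from B3LYP-D3(BJ)/def2-SVP throughout: electronic energies in the gas phase, with barriers from the minimum at the reactant end of the path. 82.9 kcal/mol at M06-2X/def2-TZVP, 82.7 kcal/mol at ωB97M-V/def2-TZVP: this step's barrier moves by -0.2 kcal/mol between the two. Over 343 steps of the class, computed alike, that change has a median of -2.2 kcal/mol; its middle eight tenths run from -3.1 kcal/mol to -0.5 kcal/mol: this step lies over the upper end of that span. For a next step computed alike expect the barrier at ωB97M-V/def2-TZVP within 1.7 kcal/mol of its barrier at M06-2X/def2-TZVP plus the class's median: it held in eight of ten or more of these steps. Taken as it is, this step's barrier at M06-2X/def2-TZVP misses the one at ωB97M-V/def2-TZVP by 0.2 kcal/mol; with the median added the sum reads 80.7 kcal/mol and misses by 2.0 kcal/mol: outside the allowance; on this step the median added makes the miss larger, not smaller. The 343 steps counted include this step.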